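Notes to self on this step. Bonds first, read off `Fc1c(F)c(F)c([C@@H:5]2[CH:6]=[CH:7][S:4]2)c(F)c1F>>Fc1c(F)c(F)c(/[CH:5]=[CH:6]/[CH:7]=[S:4])c(F)c1F`: S4-C5 breaks, and no bond forms between atoms that start apart. That one break comes with other changes in the drawing. S4-C7 rises to a double bond, C6-C5 rises to a double bond, and C7-C6 drops to a single bond.

As drawn, from left to right, this step is a four-electron ring opening of a 2H-thiete.

The reactant holds a four-membered ring made of one sulfur and three carbons. C5 is the saturated ring carbon: it carries one hydrogen and a pentafluorophenyl group, so the aryl ring sits directly on one end of the bond that has to go. S4, at the other end, is bonded to C5 and C7 alone. C6 and C7 each carry one hydrogen. The product, `Fc1c(F)c(F)c(/[CH:5]=[CH:6]/[CH:7]=[S:4])c(F)c1F`, is an open chain with the aryl ring at one end and S4 at the other.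

Open questions for the saddle point. How long has S4-C5 become? How far has each of the bonds named above come? Which end of the breaking bond takes up electrons? Where does the structure lie between reactant and product?

Length comes first: the optimised structures have an S4-C5 distance of 1.90 Å at the reactant end of the path and an S4-C5 distance of 2.46 Å at the transition state. The charges are IAO charges and the bond orders are of Wiberg's kind, in the IAO basis, at B3LYP-D3(BJ)/def2-SVP. How much of the breaking bond is left? The calculation finds an S4-C5 bond order of 0.54 at the transition state, and S4-C5 stands at 49% of its change in bond order. The neighbouring bonds show an S4-C7 bond order of 1.34, a C6-C5 bond order of 1.23 and a C7-C6 bond order of 1.62.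

Now the two ends of the breaking bond. S4 carries 0.11 e on S4 at the reactant end of the path and -0.06 e on S4 at the transition state. C5 carries -0.15 e on C5 at the reactant end of the path and -0.06 e on C5 at the transition state.

As for the position along the path, this is a central transition state, and the path runs in one stage.

Energies are the last thing to settle. The setting, unless another is named: free energy (harmonic, 1 atm), ωB97X-D/def2-TZVP//B3LYP-D3(BJ)/def2-SVP, the gas phase, with a barrier measured from the minimum at the reactant end of the path. How high is the climb? The calculation gives a barrier of 21.8 kcal/mol in free energy (harmonic, 1 atm) above the minimum at the reactant end of the path at ωB97X-D/def2-TZVP//B3LYP-D3(BJ)/def2-SVP in the gas phase. And where does the step end? The open chain comes out with a -6.6 kcal/mol reaction energy in free energy (harmonic, 1 atm) between the minima at the two ends of the path at ωB97X-D/def2-TZVP//B3LYP-D3(BJ)/def2-SVP in the gas phase.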